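Which bonds have to change to get from the left side to the right side of `COc1ccc(/[C:1](=[N:6]\C)[O:3][C:2](C)=O)cc1>>COc1ccc([C:1]([N:6](C)[C:2](C)=O)=[O:3])cc1`, and what does each reacting atom bear at the end?

N6-C2 has to be made and O3-C2 has to be broken. The step drawn here, read from left to right, is a Mumm rearrangement.

Let us read the left-hand molecule slowly, beginning at C1. This carbon carries a benzene ring, and that ring has a methoxy group on the ring carbon opposite the point where C1 is attached. C1 has two further partners: N6 through a double bond and O3 through a single bond. N6 has a methyl group as its other substituent and bears no hydrogen. O3 is a bridge between two carbons, C1 on one side and C2 on the other. C2 is the carbonyl carbon of an acetyl group: it bears a methyl group and a doubly bonded oxygen, which carries no label because its bonds stay as drawn. N6 and C2 are linked only through C1 and O3 in this molecule.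

Now the step itself. N6-C2 is the new bond and O3-C2 is lost, so the acetyl group passes from O3 to N6. In the same step C1-O3 rises to a double bond and C1-N6 drops to a single bond. The right-hand molecule is an imide: N6 now bears three carbons, namely the methyl carbon, C1 and C2, and O3 is a carbonyl oxygen with C1 as its sole partner.

Gas phase, electronic energies, barriers from the reactant at its lowest located minimum; the geometries come from B3LYP-D3(BJ)/def2-SVP. The barrier of this step: 20.9 kcal/mol at M06-2X/def2-TZVP; 18.9 kcal/mol at ωB97M-V/def2-TZVP; the move, -2.0 kcal/mol. Among the 39 steps of its class computed alike the median move is -2.5 kcal/mol; between -2.9 kcal/mol and -2.1 kcal/mol lie eight of ten: this step lies over the upper end of that span. In eight of ten or more of these steps the class's median, added to the barrier at M06-2X/def2-TZVP, gave the barrier at ωB97M-V/def2-TZVP to within 0.4 kcal/mol: on a next step of the class computed alike allow for that much. Tried on this step: 18.4 kcal/mol expected, 18.9 kcal/mol found at ωB97M-V/def2-TZVP: off by 0.5 kcal/mol, outside the allowance.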